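Question: for the step `CCC[C:2](=[C:1]=[O:8])[C:9](C)=[O:10].C1C[C:3](=[O:4])C1>>CCC[C:2]1=[C:9](C)[O:10][C:3]2(CCC2)[O:4][C:1]1=[O:8]`, how high is the barrier, how long are the two forming bonds at the transition state, and where on the path does that transition state lie?

On first seeing the structures, the forecaster reasoned that the chain from O10 through C9 and C2 to C1 would act as a four-atom unit and that the carbonyl of the cyclobutanone would be the two-atom unit. The step drawn here, read from left to right, is a [4+2] cycloaddition of an alpha-oxoketene with a carbonyl compound to a 1,3-dioxin-4-one. Partner A is `CCC[C:2](=[C:1]=[O:8])[C:9](C)=[O:10]`, which bears C1, C2, O8, C9 and O10, and partner B is `[O:4]=[C:3]1CCC1`, which bears C3 and O4.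

In the drawing, C1 is the ketene carbon, double-bonded to both C2 and O8. C2 bears the propyl group. C9 bears the methyl group and is double-bonded to O10. In partner B, C3 is part of a four-membered ring and is double-bonded to O4. Two bonds form, O10-C3 and C1-O4. C9-C2 rises to a double bond. O10-C9 drops to a single bond. C2-C1 drops to a single bond. C3-O4 drops to a single bond. The product as drawn holds a six-membered ring with two oxygens in it, and that ring shares one carbon with the four-membered ring.

The forecaster judged C1 to be the most electrophilic site of the pair. It reasoned that O4 would reach C1 through a lone pair in the plane of the ketene without disturbing its pi system. The forecaster expected a short C1-O4 distance at the transition state, since that in-plane attack should carry a small penalty. The forecaster expected a long O10-C3 distance, since O10 would be a much weaker nucleophile and C3 would turn electrophilic only as O4 donated. The forecaster concluded that the transition state would be central, since C1-O4 should be close to made while O10-C3 would have hardly started. The forecaster reasoned that the cyclobutanone carbonyl would be unusually electrophilic among ketones. It expected a barrier above that of an aldehyde partner and below that of an ordinary ketone.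

The calculation locates the transition state as a saddle point with a single imaginary frequency of 147i cm-1. Of the stretching of the two forming bonds in the imaginary mode, C1-O4 makes up 57%.

The optimised structure has a C1-O4 distance of 1.98 Å at the transition state. The forecast of 1.76 Å for C1-O4 came out 0.22 Å too short. For the bond from the acyl oxygen, the same structure has an O10-C3 distance of 2.27 Å. The forecast of 2.35 Å for O10-C3 came out 0.08 Å too long, which counts as a hit. The product end of the path gives the yardstick, with a C1-O4 distance of 1.37 Å at the product end of the path and an O10-C3 distance of 1.42 Å.

Next comes the progress of the bonds, and here bond orders are Wiberg bond orders in the IAO basis and charges are IAO charges, at B3LYP-D3(BJ)/def2-SVP. Within partner A, the transition state has a bond order of 1.18 for C9-C2 at the transition state, a bond order of 1.44 for C2-C1 and a bond order of 1.64 for O10-C9. The carbonyl of partner B stands at a bond order of 1.69 for C3-O4. C1-O4 has made 27% of its change in bond order, and O10-C3 has made 12% of its change in bond order. On average the two forming bonds stand at 20% of their change in bond order. The two forming bonds carry a synchronicity of 0.63 at the transition state. The blind forecast that the transition state would be central does not hold: this is an early transition state.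

The energetics remain. Unless something else is named, an energy here is an electronic energy at ωB97M-V/def2-TZVP on geometries from B3LYP-D3(BJ)/def2-SVP in the gas phase, and a barrier is counted from the separated molecules. Overall the step has a -30.0 kcal/mol reaction energy in electronic energy between the separate, relaxed molecules of the two sides at ωB97M-V/def2-TZVP//B3LYP-D3(BJ)/def2-SVP in the gas phase. In the frontier orbitals, the gap from the HOMO of partner B to the LUMO of partner A at B3LYP-D3(BJ)/def2-SVP, 5.4 eV, is smaller than the gap from the HOMO of partner A to the LUMO of partner B at B3LYP-D3(BJ)/def2-SVP, 6.0 eV. Between the partners, partner B has given up 0.13 e of charge at the transition state, and partner A has taken up 0.13 e of charge at the transition state.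

Reaching the saddle-point shape has a price for each molecule. Partner A pays an electronic distortion energy of partner A of 18.4 kcal/mol at B3LYP-D3(BJ)/def2-SVP in the gas phase. Partner B pays an electronic distortion energy of partner B of 2.1 kcal/mol at B3LYP-D3(BJ)/def2-SVP in the gas phase. Against these stands an electronic interaction energy of -18.3 kcal/mol between the two distorted partners at the transition state at B3LYP-D3(BJ)/def2-SVP in the gas phase. The 18.4 kcal/mol of electronic energy to distort partner A, the 2.1 kcal/mol of electronic energy to distort partner B and the electronic interaction energy of -18.3 kcal/mol between them add up to the barrier of 2.2 kcal/mol in electronic energy above the separated molecules at B3LYP-D3(BJ)/def2-SVP in the gas phase.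

The height that the question asks for is a barrier in electronic energy above the separated molecules at ωB97M-V/def2-TZVP//B3LYP-D3(BJ)/def2-SVP in the gas phase that comes to 6.3 kcal/mol. The blind forecast of 13.0 kcal/mol for the barrier in electronic energy above the separated molecules at ωB97M-V/def2-TZVP//B3LYP-D3(BJ)/def2-SVP in the gas phase came out 6.7 kcal/mol too high.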